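`[CH:7]#[N+:3][CH2-:1].COC[C:6]#[CH:5]`

Exam question: with a methoxymethyl group on C6 in one member and an ethyl group on C6 in the other, what happens to the barrier and to the transition state of this ring closure?

The answer starts from the two reactions as drawn, the methoxymethyl member `[CH:7]#[N+:3][CH2-:1].COC[C:6]#[CH:5]>>COC[C:6]1=[CH:5][CH:7]=[N:3][CH2:1]1` and the ethyl member `[CH:7]#[N+:3][CH2-:1].CC[C:6]#[CH:5]>>CC[C:6]1=[CH:5][CH:7]=[N:3][CH2:1]1`. The reactant `[CH:7]#[N+:3][CH2-:1]` is common to both: a chain of three atoms, C7, N3 and C1, with a positive charge on N3 and a negative charge on the methylene carbon C1. The alkynes are `[CH:5]#[C:6]COC` and `[CH:5]#[C:6]CC`. In each member two bonds form, C7-C5 and C1-C6. The products are `COCC1=CC=NC1` and `CCC1=CC=NC1`, each with a five-membered ring.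

The varied group stands on C6, an atom that gains a bond. Each group begins with a methylene attached to C6. After that methylene comes an oxygen in the methoxymethyl group and a methyl carbon in the ethyl group. Three questions follow from the drawing. Does the barrier respond to this change? Does the bond forming at C6 have the same length in the two transition states? Do the two new bonds keep the same balance?

The level is ωB97M-V/def2-TZVP//B3LYP-D3(BJ)/def2-SVP in the gas phase, the energies are given in electronic energy and a barrier is counted from the separated molecules, unless something else is named. For the barrier, going from the methoxymethyl member to the ethyl member raises the barrier in electronic energy above the separated molecules at ωB97M-V/def2-TZVP//B3LYP-D3(BJ)/def2-SVP in the gas phase by 2.6 kcal/mol, from 7.8 kcal/mol to 10.4 kcal/mol.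

The bond that touches the change directly is C1-C6. At this bond, C1-C6 at the transition state of the methoxymethyl member, 2.51 Å, is longer than that bond at the transition state of the ethyl member, 2.45 Å. Then comes C7-C5, at C5, which bears only hydrogen, and with it the way the two new bonds change. The bond orders are of Wiberg's kind, in the IAO basis, at B3LYP-D3(BJ)/def2-SVP. The two members are about the same in the C7-C5 distance, the mean share of their change in bond order that the two forming bonds have made and the synchronicity, all at the transition state.

Inside each saddle point the two new bonds can also be set side by side: C1-C6 at the transition state of the methoxymethyl member, 2.51 Å, is longer than C7-C5, 2.41 Å, and C7-C5 at the transition state of the ethyl member, 2.44 Å, and C1-C6, 2.45 Å, are about the same. How has each bond progressed within its member? C7-C5 and C1-C6 are about equally far along at the transition state of the methoxymethyl member, and at the transition state of the ethyl member, C1-C6 and C7-C5 are about equally far along. And where on the path does the saddle point stand? The transition state is early in both members.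

The step ends at the ring, and the reaction energy in electronic energy between the separate, relaxed molecules of the two sides at ωB97M-V/def2-TZVP//B3LYP-D3(BJ)/def2-SVP in the gas phase for the ethyl member, -95.0 kcal/mol, is higher than that for the methoxymethyl member, -96.6 kcal/mol.

For comparison, the barrier in electronic energy above the separated molecules at B3LYP-D3(BJ)/def2-SVP in the gas phase for the methoxymethyl member, 5.4 kcal/mol, is lower than that for the ethyl member, 8.0 kcal/mol.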